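Which bonds are new and which are gone in the step `F[C:4](=[CH2:1])[CH:2]=[O:9].CCO[CH:6]=[CH2:7]>>CCO[C@@H:6]1[CH2:1][C:4](F)=[CH:2][O:9][CH2:7]1`? On the left, `[CH2:1]=[C:4](F)[CH:2]=[O:9]` is an aldehyde whose carbon C2, double-bonded to O9, is joined to C4; C4 carries a fluorine atom and a double bond to the methylene end C1. Its partner `[CH2:7]=[CH:6]OCC` is ethyl vinyl ether, with the ethoxy group on C6 and the methylene end C7 at the other end of the double bond. The step drawn here, read from left to right, is a hetero-Diels-Alder reaction of a heterodiene with an alkene. The reacting chain of the heterodiene runs C1, C4, C2, O9, and its two ends meet the two carbons of the alkene. Two bonds form: C1-C6 joins the methylene end of the aldehyde to the ethoxy-bearing carbon, and O9-C7 joins the aldehyde oxygen to the methylene end of the ether. No bond breaks in the drawing. C1-C4 drops to a single bond, C2-O9 drops to a single bond, C6-C7 drops to a single bond, and C4-C2 rises to a double bond. The right side is one molecule, `CCO[C@H:6]1[CH2:7][O:9][CH:2]=[C:4](F)[CH2:1]1`, a six-membered ring of five carbons and one oxygen, in the order C6, C1, C4, C2, O9, C7. C6 is a stereocentre, bonded to hydrogen, the ethoxy oxygen, C1 and C7, and is drawn in one configuration. By reaction energy is meant the difference between the separate, relaxed molecules of the two sides; only the level of the energy changes: the geometries are those of B3LYP-D3(BJ)/def2-SVP; the comparison is of electronic energies in the gas phase. For this step the calculation gives a reaction energy of -20.0 kcal/mol at B3LYP/def2-SVP and of -25.3 kcal/mol at B3LYP-D3(BJ)/def2-SVP; the shift is -5.3 kcal/mol. Among the 174 steps counted for this class, the same change of level shifts the reaction energy by -6.8 kcal/mol in the median, by -8.8 kcal/mol to -5.6 kcal/mol in eight of ten; this step is among those counted and lies over that span. As to a further step of the class, the class's rule gives its reaction energy at B3LYP-D3(BJ)/def2-SVP as the one at B3LYP/def2-SVP less 6.8 kcal/mol, give or take 2.0 kcal/mol, as far as that span reaches from the median; the margin tells how well the one level can stand in for the other in this class, not how accurate either is. On this step: -20.0 kcal/mol less 6.8 kcal/mol gives -26.8 kcal/mol, where B3LYP-D3(BJ)/def2-SVP gives -25.3 kcal/mol; the difference, 1.5 kcal/mol, is inside the margin; since the margin is the span's longer side, a step beyond the end nearer the median can still lie inside it.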